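`FC(F)(F)[C:3](=[N+:6]=[N-:8])/[CH:9]=[N:5]/C1CCC1`

I look at the drawing. C3 carries the trifluoromethyl group and the diazo unit, with N6 in the middle and N8 at the end. C3 is also joined to C9, a carbon with one hydrogen. C9 is double-bonded to N5, and N5 carries the cyclobutyl group. So the chain runs N8, N6, C3, C9, N5, with N8 and N5 at its two ends.

Here is the step: `FC(F)(F)[C:3](=[N+:6]=[N-:8])/[CH:9]=[N:5]/C1CCC1>>FC(F)(F)[c:3]1[n:6][n:8][n:5](C2CCC2)[cH:9]1`.

As drawn, from left to right, this step is a ring closure of an alpha-diazoimine to a 1,2,3-triazole.

N5-N8 forms. C9-C3 gains double-bond character, and N5-C9 and C3-N6 each drop to a single bond. The product has a five-membered ring of three nitrogens and two carbons. I settle that and move on.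

How hard does the closure look from the structures alone? The forecaster reasoned that the lone pair on N5 would attack N8. It assumed that no isomerization about the imine bond would be needed beforehand. It reasoned that the trifluoromethyl group would make N8 more electrophilic and lower the barrier. The forecaster thought the cyclobutyl group would keep N5 nucleophilic. From all this the forecaster expected the closure to run readily.

And the far end of the path? The forecaster argued that the triazole ring would bring a large stabilization. It reasoned that the diazo group, a high-energy dipole, would be consumed. It judged the lost conjugation to be a small cost. The forecaster therefore expected a clearly negative reaction energy.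

Now I need an energy, so I fix the terms: what follows is electronic energy at ωB97M-V/def2-TZVP on geometries from B3LYP-D3(BJ)/def2-SVP in the gas phase, with each barrier counted from the reactant at its lowest located minimum, wherever nothing else is named.

For the climb, the calculation finds a barrier of 8.3 kcal/mol at ωB97M-V/def2-TZVP//B3LYP-D3(BJ)/def2-SVP in the gas phase, in electronic energy, above the reactant at its lowest located minimum.

The blind forecast of 10.0 kcal/mol for the barrier in electronic energy above the reactant at its lowest located minimum at ωB97M-V/def2-TZVP//B3LYP-D3(BJ)/def2-SVP in the gas phase proved 1.7 kcal/mol too high, which counts as a hit.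

I keep the geometries and change the method.

One set of structures, the saddle point and the minima on both sides as optimised at B3LYP-D3(BJ)/def2-SVP, gives a barrier in electronic energy above the reactant at its lowest located minimum in the gas phase of 5.9 kcal/mol at B3LYP-D3(BJ)/def2-SVP, 7.2 kcal/mol at B3LYP-D3(BJ)/def2-TZVP, 7.3 kcal/mol at PBE0-D3(BJ)/def2-TZVP, 8.1 kcal/mol at ωB97X-D/6-311+G(d,p) and 8.3 kcal/mol at ωB97M-V/def2-TZVP.

I take the shifts one at a time.

First, with B3LYP-D3(BJ)/def2-SVP as the reference, B3LYP-D3(BJ)/def2-TZVP//B3LYP-D3(BJ)/def2-SVP gives a barrier, counted from the reactant at its lowest located minimum, that is 1.3 kcal/mol higher, in electronic energy in the gas phase.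

Second, with B3LYP-D3(BJ)/def2-SVP as the reference, PBE0-D3(BJ)/def2-TZVP//B3LYP-D3(BJ)/def2-SVP gives a barrier, counted from the reactant at its lowest located minimum, that is 1.4 kcal/mol higher, in electronic energy in the gas phase.

Third, with B3LYP-D3(BJ)/def2-SVP as the reference, ωB97X-D/6-311+G(d,p)//B3LYP-D3(BJ)/def2-SVP gives a barrier, counted from the reactant at its lowest located minimum, that is 2.2 kcal/mol higher, in electronic energy in the gas phase.

That settles the climb, and I turn to where the step leads.

The step shows a -24.3 kcal/mol reaction energy at B3LYP-D3(BJ)/def2-SVP in the gas phase, in electronic energy, between the minima at the two ends of the path.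

The closure gives a -28.3 kcal/mol reaction energy at ωB97M-V/def2-TZVP//B3LYP-D3(BJ)/def2-SVP in the gas phase, in electronic energy, between the minima at the two ends of the path.

The path ends with a -28.0 kcal/mol reaction energy at ωB97M-V/def2-TZVP//B3LYP-D3(BJ)/def2-SVP in the gas phase, in electronic energy, between the reactant and the product, each at its lowest located minimum.

The blind forecast of -35.0 kcal/mol for the reaction energy in electronic energy between the reactant and the product, each at its lowest located minimum at ωB97M-V/def2-TZVP//B3LYP-D3(BJ)/def2-SVP in the gas phase proved 7.0 kcal/mol too low.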